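The reaction as drawn is `c1c(cccc1)-n1ncc([c:1]1[Cl:8])/C=N/NC(=O)Cn1c(nc2c1cc(Cl)c(c2)Cl)C1CCNCC1.C1CCC[NH:7]1>>Clc1c(Cl)cc2c(n(CC(N/N=C/c3[c:1]([NH+:7]4CCCC4)n(-c4ccccc4)nc3)=O)c(C3CCNCC3)n2)c1.[Cl-:8]`. The substrate holds a five-membered ring with two adjacent nitrogen atoms, one of which bears a phenyl group. C1 of that ring bears Cl8 and sits between the phenyl-bearing nitrogen and a ring carbon that carries the acylhydrazone chain. The pyrrolidine offers N7, a ring nitrogen bearing one hydrogen. Two bonds change: C1-N7 forms and C1-Cl8 breaks. In the product N7 keeps its hydrogen and carries a positive charge, and Cl8 stands apart as chloride. The step is an attack of a neutral amine at a heteroaryl carbon that bears chlorine.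

The forecaster reasoned that neutral partners would have to create an ammonium centre and a chloride ion, and that only the attraction between the two charges would offset this cost. The forecaster judged C1 only moderately electrophilic and expected the acylhydrazone to be a weak acceptor. Such a costly charge separation should give a late transition state, with C1-N7 largely formed and C1-Cl8 clearly stretched. The forecaster expected the neutral nucleophile and the weak activation to add to the barrier.

The substrate has C1-Cl8 of length 1.70 Å in the path's first minimum. The optimised saddle point shows C1-N7 of length 1.87 Å and C1-Cl8 at 1.80 Å at the transition state. For the forming bond, the forecast of 1.65 Å for C1-N7 proved 0.22 Å too short. The forecast of 2.40 Å for C1-Cl8 ended up 0.60 Å too long. How far have the two bonds changed at the saddle point? On this question, bond orders (Wiberg) and charges come from GFN2-xTB. The calculation assigns C1-N7 with a bond order of 0.44 in the transition state, beside C1-Cl8 with a bond order of 0.92. Which partner gives electrons? The pyrrolidine has given up charge at the saddle point, and the substrate has taken up charge at the saddle point. The product side has C1-N7 measuring 1.44 Å at the product end.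

How high is the climb? The neural network potential OrbMol v2 supplied the structures and energies. For the energy, gas-phase electronic energy is meant, measured from the isolated molecules, unless noted. This step has a barrier that comes to 10.8 kcal/mol. The blind guess of 38.0 kcal/mol for the barrier ended up 27.2 kcal/mol too high. The path was traced from one initial conformer. The potential approximates ωB97M-V in def2-TZVPD. To match DFT on like steps, the energy of the saddle point was lowered by three tenths of a kcal/mol.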